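I start with the rings of this molecule: `N(c1ccccc1)C(c1cc2n(CC[CH2:2][N:7]([CH2:3]2)[C:4](=[O:1])[c:6]2n(C)cc[c:5]2C)n1)=O`. A pyrrole holds a methyl group on its nitrogen and another on C5. Its C6 bonds to the carbonyl carbon C4. C4 bonds to N7, which sits in a diazepine ring. That ring shares an edge with a pyrazole. The pyrazole carries a carboxamide, and the amide nitrogen bears a phenyl ring.

No bond forms or breaks: this is a turn about the bond from carbon to nitrogen in a tertiary amide. My eyes go to N7. It holds C4 and the methylene carbons C2 and C3. From C2 a chain of methylene groups runs on to a pyrazole nitrogen. From C3 the ring goes straight to a pyrazole carbon. C4 holds O1 and the pyrrole. Start and end share one drawing, and the drawing leaves their shapes open.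

Both geometries and energies were obtained with OrbMol v2, a neural network potential. I put my questions down first. Which neighbour of N7 sits by O1 at each end? How far does the turn run? Does C4-N7 stretch at the top, and does C4-O1 respond? Does N7 pucker? Does the pyrrole stay still? How tall is the barrier, and do the ends cost the same?

I take the shape first. The side of O1 is held by C2 in the form it leaves and by C3 in the form it reaches. The torsion O1-C4-N7-C2 runs from about -5° through 71° at the saddle point to about 155°. The torsion angle O1-C4-N7-C3 moves from about -150° through -65° at the saddle point to about 0°. At the saddle point C2 and C3 straddle the carbonyl plane and lean toward O1.

Now I read the bonds around C4. C4-N7 moves from 1.38 Å in the form it leaves to 1.44 Å at the saddle and to 1.37 Å in the form it reaches. C4-O1 keeps the value 1.22 Å from start to end. The angle sum at N7 is 351° in the form it leaves, about 345° at the transition state and 356° in the form it reaches. The group joined through C6-C4 turns as well. The tilt about C6-C4, counted from flat, reads about 0° at the saddle, against about 50° in the form it leaves and about 50° in the form it reaches.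

The potential was built to copy ωB97M-V with def2-TZVPD. I turn to the energies.

Values are gas-phase electronic energy, counted from the starting form, where nothing else is named. I find a climb of 14.3 kcal/mol in electronic energy to the saddle point.

The path began from a single initial conformer. My table also gives a barrier of 11.7 kcal/mol in electronic energy for the way back. I add 14.3 kcal/mol as the free energy of activation at 298 K (Grimme's treatment of low modes). The end lies 2.6 kcal/mol above the start in electronic energy. In free energy at 298 K, end minus start is 2.1 kcal/mol. I mark the limit of this path.

Just one of the two ways over the top was calculated.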